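`C/[N:8]=[N+:7](\C)[N-:3]C(=O)C(F)(F)F.CC(=O)O[CH:1]=[CH2:4]>>CC(=O)O[C@H:1]1[N:8](C)[N:7](C)[N:3](C(=O)C(F)(F)F)[CH2:4]1`

`C/[N:8]=[N+:7](\C)[N-:3]C(=O)C(F)(F)F.C[CH:1]=[CH2:4]>>C[N:8]1[N:7](C)[N:3](C(=O)C(F)(F)F)[CH2:4][C@@H:1]1C`

As drawn, from left to right, either reaction is a 1,3-dipolar cycloaddition of an azimine to an alkene.

The acetoxy member and the methyl member share one azimine, a chain of the three nitrogen atoms N8, N7 and N3. N8 carries a methyl group and is joined by a double bond to N7, which carries a second methyl group and the formal positive charge. N3 is joined to N7 by a single bond, holds the formal negative charge and bears a trifluoroacetyl group through its carbonyl carbon. The other reactant in each case is a terminal alkene with the double bond C1-C4, in which C4 is an unsubstituted methylene end and C1 carries one hydrogen and one further group. Two bonds form in either reaction: N8-C1 and N3-C4. N8-N7 drops to a single bond, and C1-C4 drops to a single bond; no pair of bonded atoms is separated. The one group that is changed stands on C1, an atom that gains a bond: in the acetoxy member it is an acetoxy group, joined to C1 through its single-bonded oxygen, and in the methyl member it is a methyl group, joined through its carbon. Each product is a saturated ring of five atoms, running C1, N8, N7, N3, C4, with the three nitrogens in a row and no formal charges.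

The geometries come from B3LYP-D3(BJ)/def2-SVP for both levels; at 1.0 kcal/mol or less a gap counts as too close to call; the two barriers have the same kind of zero: the separated molecules; all barriers here are electronic energies in the gas phase. At M06-2X/def2-TZVP, the acetoxy member has a barrier of 10.7 kcal/mol and the methyl member one of 11.7 kcal/mol, a gap of 1.0 kcal/mol: too close to call. At ωB97M-V/def2-TZVP one finds a barrier of 9.2 kcal/mol for the acetoxy member and of 10.8 kcal/mol for the methyl member; between the two lies a gap of 1.6 kcal/mol, the acetoxy member being the lower. The change from M06-2X/def2-TZVP to ωB97M-V/def2-TZVP moves the acetoxy member's barrier by -1.5 kcal/mol and the methyl member's by -0.9 kcal/mol: the gap (the methyl member's barrier less the acetoxy member's) goes from +1.0 kcal/mol to +1.6 kcal/mol and so moves by 0.6 kcal/mol. Across 210 counted pairs of 168 reactions in this class, 0.5 kcal/mol is the median size of a barrier's move and 0.2 kcal/mol that of a gap's; eight of ten gaps move by 0.5 kcal/mol or less; 139 of the pairs have a gap that is called at M06-2X/def2-TZVP: at ωB97M-V/def2-TZVP the order is kept in 128 of these, turned round in none and too close to call in 11; this pair is among those counted. When a further pair of the class is taken up, the gap at ωB97M-V/def2-TZVP is estimated as the gap at M06-2X/def2-TZVP, plus or minus 0.5 kcal/mol in eight cases of ten; the barriers themselves move at least twice as far: 0.5 kcal/mol in the median against 0.2 kcal/mol; how true either level is lies outside these numbers. Worked on this pair: a move of 0.6 kcal/mol, beyond the allowance of 0.5 kcal/mol; and an order that cannot be called at M06-2X/def2-TZVP is called at ωB97M-V/def2-TZVP: the lower barrier is the acetoxy member's.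

How often such an estimate holds was counted on some computed cases of the class; for further cases it may hold less often.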